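`CCC[C:2](c1ccc(N2C[C@H](CNC(C)=O)OC2=O)cc1)=[O:3].[MnH:6]<-1<-2(<-[C-]#[O+])(<-[P:4](C)(C)CC[NH:8]2CC[P:5]1(C)C)<-[C-]#[O+]`

Start with what does not change across the step: the propyl chain on C2, the benzene ring, the oxazolidinone ring with its acetamidomethyl arm, and the ligand frame around Mn6. Here is the step, an aryl propyl ketone meeting a manganese hydride:

`CCC[C:2](c1ccc(N2C[C@H](CNC(C)=O)OC2=O)cc1)=[O:3].[MnH:6]<-1<-2(<-[C-]#[O+])(<-[P:4](C)(C)CC[NH:8]2CC[P:5]1(C)C)<-[C-]#[O+]>>CCC[C@H:2](c1ccc(N2C[C@H](CNC(C)=O)OC2=O)cc1)[O-:3].[Mn+:6]<-1<-2(<-[C-]#[O+])(<-[NH:8](CC[P:5]1(C)C)CC[P:4]2(C)C)<-[C-]#[O+]`

The step is the shift of a hydride from a pincer complex of manganese to a carbonyl group, as far as the ion pair. Reading the drawing, C2 carries O3, the propyl chain and the aryl group, H6 sits on Mn6, and H8 sits on N8 in the pincer backbone. Energies and geometries come from OrbMol v2, a neural network potential. At the start Mn6 bears two carbon monoxide ligands and an amine pincer with two dimethylphosphino arms. By the drawing, C2-H6 forms, and Mn6-H6 breaks. The complex was computed as a singlet at all three points.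

The drawing leaves a few things open. How far has H6 travelled from Mn6 to C2 in the transition state? Does H8 stay on N8 there, and how near does O3 come to it? Does H6 let go of Mn6 entirely after the step? And what does the whole move cost in energy?

Take the point before the step first. At the start the two molecules make up a single complex.

Now the saddle point, beginning with the moving hydrogen. C2-H6 is 1.66 Å at the transition state, and at the transition state Mn6-H6 reads 1.71 Å. The angle Mn6-H6-C2 measures 152° at the transition state. Then the ketone oxygen and the backbone nitrogen. O3-C2 stands at 1.25 Å in the transition state. At the saddle point N8-H8 measures 1.03 Å, and at the saddle point O3···H8 stands at 1.76 Å. On the metal, the pincer is still in place. Mn6-N8 reads 2.14 Å in the transition state, and Mn6-P4 is 2.25 Å at the saddle. Mn6-P5 is 2.27 Å at the transition state.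

After the step, C2 is an alkoxide carbon and a drawn stereocentre, carrying the former H6, and Mn6 is a cation. The step ends at an ion pair, in which O3 is held by H8 on N8. At the end H6 still bridges to Mn6, though the drawing shows no bond. No bond lengths are given for the start and the end, as too few were checked.

OrbMol v2 imitates ωB97M-V/def2-TZVPD, and a small network trained at this level on similar steps corrected its electronic energies. Now for the energies. Barriers count from the first minimum, as gas-phase electronic energy. The ketone and the hydride face a climb of 7.8 kcal/mol to the saddle point. The barrier counts from a single arrangement and conformer of the partners, and a lower one may exist. The second minimum sits 2.9 kcal/mol above the first, and the ion pair faces a return barrier of 4.9 kcal/mol. Zero-point energy is not part of the electronic energies, and a hydrogen moves in this step.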